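The bonds to make and break can be read straight off the drawing, `COC(=O)c1ccc([N+:2]([BH3-:6])=[CH2:9])cc1>>COC(=O)c1ccc([N:2]([BH2:6])[CH3:9])cc1`: H6-C9 forms and B6-H6 breaks. The hydrogen leaves boron and ends up on the carbon that was double-bonded to nitrogen, so C9-N2 drops to a single bond. Formal charges stand on N2 and B6 on the left, and the right side carries none there.

As drawn, from left to right, this step is a hydride shift from boron to carbon in the Lewis adduct of a borane and an imine. The step starts from the Lewis adduct of the borane and the imine, and the B-N bond stays; the saddle point and the path are computed here for that adduct alone, in the gas phase.

As someone who makes molecules, I want two numbers out of this. How high is the barrier for carrying H6 from B6 over to C9? How much energy does the step give back between its two ends? A third question comes straight behind those: how far do the two numbers differ from one level of theory to another?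

The saddle point and the minima on both sides were optimised at B3LYP-D3(BJ)/def2-SVP, the geometry's own level, and each further level below is a single point on those same structures. The setting, unless another is named: electronic energy, B3LYP-D3(BJ)/def2-SVP, the gas phase, with a barrier measured from the reactant at its lowest located minimum. Getting H6 across takes a 25.8 kcal/mol barrier above the reactant at its lowest located minimum, in electronic energy at B3LYP-D3(BJ)/def2-SVP in the gas phase. Over the whole step the balance is a reaction energy that comes to -33.0 kcal/mol between the reactant and the product, each at its lowest located minimum, in electronic energy at B3LYP-D3(BJ)/def2-SVP in the gas phase.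

The first single point keeps the functional and swaps the basis set, and it gives a 26.2 kcal/mol barrier above the reactant at its lowest located minimum, in electronic energy at B3LYP-D3(BJ)/6-31G(d)//B3LYP-D3(BJ)/def2-SVP in the gas phase. From end to end, the step has a reaction energy that comes to -32.4 kcal/mol between the reactant and the product, each at its lowest located minimum, in electronic energy at B3LYP-D3(BJ)/6-31G(d)//B3LYP-D3(BJ)/def2-SVP in the gas phase. In electronic energy in the gas phase, the change from B3LYP-D3(BJ)/def2-SVP to B3LYP-D3(BJ)/6-31G(d)//B3LYP-D3(BJ)/def2-SVP moves the barrier, counted from the reactant at its lowest located minimum, by 0.4 kcal/mol: the two values count as about the same.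

A second basis set on that same functional comes next, and here the climb stands as a 26.1 kcal/mol barrier above the reactant at its lowest located minimum, in electronic energy at B3LYP-D3(BJ)/def2-TZVP//B3LYP-D3(BJ)/def2-SVP in the gas phase. The matching figure for the whole step is a reaction energy that comes to -31.8 kcal/mol between the reactant and the product, each at its lowest located minimum, in electronic energy at B3LYP-D3(BJ)/def2-TZVP//B3LYP-D3(BJ)/def2-SVP in the gas phase. In electronic energy in the gas phase, the change from B3LYP-D3(BJ)/def2-SVP to B3LYP-D3(BJ)/def2-TZVP//B3LYP-D3(BJ)/def2-SVP moves the barrier, counted from the reactant at its lowest located minimum, by 0.3 kcal/mol: the two values count as about the same.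

Now a different functional enters, with two basis sets of its own. With the first of them the calculation has a 26.0 kcal/mol barrier above the reactant at its lowest located minimum, in electronic energy at M06-2X/6-311+G(d,p)//B3LYP-D3(BJ)/def2-SVP in the gas phase. The whole step stands at a reaction energy that comes to -35.3 kcal/mol between the reactant and the product, each at its lowest located minimum, in electronic energy at M06-2X/6-311+G(d,p)//B3LYP-D3(BJ)/def2-SVP in the gas phase. In electronic energy in the gas phase, the change from B3LYP-D3(BJ)/def2-SVP to M06-2X/6-311+G(d,p)//B3LYP-D3(BJ)/def2-SVP moves the barrier, counted from the reactant at its lowest located minimum, by 0.2 kcal/mol: the two values count as about the same.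

The second basis set for that functional brings a 26.1 kcal/mol barrier above the reactant at its lowest located minimum, in electronic energy at M06-2X/def2-TZVP//B3LYP-D3(BJ)/def2-SVP in the gas phase. Its figure for the whole step is a reaction energy that comes to -34.4 kcal/mol between the reactant and the product, each at its lowest located minimum, in electronic energy at M06-2X/def2-TZVP//B3LYP-D3(BJ)/def2-SVP in the gas phase. In electronic energy in the gas phase, the change from B3LYP-D3(BJ)/def2-SVP to M06-2X/def2-TZVP//B3LYP-D3(BJ)/def2-SVP moves the barrier, counted from the reactant at its lowest located minimum, by 0.3 kcal/mol: the two values count as about the same.

One last single point remains on the same structures, with a third functional. The saddle point stands at a 26.2 kcal/mol barrier above the reactant at its lowest located minimum, in electronic energy at ωB97M-V/def2-TZVP//B3LYP-D3(BJ)/def2-SVP in the gas phase. Between the two ends lies a reaction energy that comes to -33.2 kcal/mol between the reactant and the product, each at its lowest located minimum, in electronic energy at ωB97M-V/def2-TZVP//B3LYP-D3(BJ)/def2-SVP in the gas phase. In electronic energy in the gas phase, the change from B3LYP-D3(BJ)/def2-SVP to ωB97M-V/def2-TZVP//B3LYP-D3(BJ)/def2-SVP moves the barrier, counted from the reactant at its lowest located minimum, by 0.4 kcal/mol: the two values count as about the same.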